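The bonds to be made and broken in `C=[C:7]([NH:4]C)[CH:1](N)[CH:2]=[CH2:5]>>N/[CH:1]=[CH:2]\[CH3:5].C=[C:7]=[N:4]C` are C5-H4, N4-H4 and C7-C1: what happens at these atoms, and how high is the barrier of the step? This step is classed by the bonds that change in it: a carbon-hydrogen bond forms, a carbon-carbon bond breaks, a hydrogen-nitrogen bond breaks, a carbon-carbon single bond becomes a double bond, a carbon-nitrogen single bond becomes a double bond and a carbon-carbon double bond becomes a single bond; the other members are steps that start from one molecule, taken from two public data sets and computed anew, that share this pattern. Membership goes by the changing bonds and by which of them share an atom, not by what else the molecule bears; the largest member has 10 non-hydrogen atoms.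

The reactant `[CH2:5]=[CH:2][CH:1](N)[C:7](=C)[NH:4]C` is one open-chain molecule built around C1, which bears an amino group and a hydrogen and links two arms. One arm is a vinyl group: C2 carries a hydrogen and is double-bonded to C5, a terminal methylene carbon. The other arm starts at C7, which carries a terminal methylene group of its own and the nitrogen N4. N4 bears a methyl group and the hydrogen H4.

In the step, H4 leaves N4 and binds to C5: N4-H4 breaks and C5-H4 forms. C7-C1 breaks as well, and the one molecule becomes two. N4-C7 rises to a double bond, C1-C2 rises to a double bond, and C5-C2 drops to a single bond. At the saddle point the reacting atoms H4, N4, C7, C1, C2 and C5 form a ring of six atoms.

New in `[CH3:5]/[CH:2]=[CH:1]\N` is the double bond between C1 and C2, drawn with the amino group and the methyl group that C5 has become on the same side. New in `C=[C:7]=[N:4]C` is the double bond from C7 to N4, and N4 now bears the methyl group and C7 alone.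

The two barriers told here count from the minimum at the reactant end of the path; in this class one molecule passes through the saddle point; all at B3LYP-D3(BJ)/def2-SVP, geometries and harmonic frequencies too, as an ideal gas at 298.15 K and 1 atm. A Gibbs free energy of activation adds to the electronic barrier the changes in zero-point energy, thermal enthalpy and, times minus the temperature, entropy. This step has an electronic barrier of 57.1 kcal/mol; in free energy it stands at 51.5 kcal/mol: a correction of -5.6 kcal/mol. -0.3 kcal/mol is the entropy term by itself: translation and nearly all rotation of the single molecule carry through to the saddle point unchanged. The class is counted over 44 steps: their median correction is -4.2 kcal/mol, and four in five of them fall between -5.0 kcal/mol and -2.7 kcal/mol; the step told here lies under that range. On a further step of the class take 4.2 kcal/mol off the electronic barrier and keep a margin of 1.5 kcal/mol: that held in at least four of five counted steps. What the median correction gives here, 52.9 kcal/mol, misses the computed 51.5 kcal/mol by 1.4 kcal/mol: inside the margin; the margin is the longer of that range's two sides from the median, so a step beyond the end nearer the median can still lie inside it.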